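Two bonds have to be made in `N#C[C:1]#[N+:9][O-:8].FC(F)(F)[N:5]=[CH2:4]>>N#C[C:1]1=[N:9][O:8][CH2:4][N:5]1C(F)(F)F`: C1-N5 and O8-C4. The drawing marks neither of them, nor any other bond, as broken outright. C1 carries the cyano group and is triply bonded to N9, which bears the formal positive charge, while O8 bears the formal negative charge. In the other partner, N5 carries the trifluoromethyl group and is doubly bonded to the methylene carbon C4. On the right of the arrow, C1-N9 stands as a double bond and N5-C4 drops to a single bond. Five atoms, C1, N9, O8, C4 and N5, make up the ring of the product, where N9 and O8 stay joined and both formal charges are gone.

As drawn, from left to right, this step is a 1,3-dipolar cycloaddition of a nitrile oxide to an imine.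

At the saddle point the reacting atoms form a ring of five atoms. That saddle point and the minima on both sides were optimised at B3LYP-D3(BJ)/def2-SVP, and every further level here is a single point on those structures. How high does the saddle point stand above the two separate molecules, where does the product lie relative to them, and how much do these two figures differ from one level to the next?

Unless something else is named, barriers are counted from the separated molecules and given in electronic energy, in the gas phase, at B3LYP-D3(BJ)/def2-SVP. The calculation yields a 10.7 kcal/mol barrier in electronic energy above the separated molecules at B3LYP-D3(BJ)/def2-SVP in the gas phase. Across the whole step, the optimised minima give a reaction energy that comes to -33.5 kcal/mol in electronic energy between the separate, relaxed molecules of the two sides at B3LYP-D3(BJ)/def2-SVP in the gas phase.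

Two further levels use a different basis set. Take the one that keeps the dispersion term in its functional, so that the basis set is the one thing changed. With the structures left as they are, this single point gives an 8.8 kcal/mol barrier in electronic energy above the separated molecules at B3LYP-D3(BJ)/6-31G(d)//B3LYP-D3(BJ)/def2-SVP in the gas phase. In electronic energy in the gas phase, the change from B3LYP-D3(BJ)/def2-SVP to B3LYP-D3(BJ)/6-31G(d)//B3LYP-D3(BJ)/def2-SVP lowers the barrier, counted from the separated molecules, by 1.9 kcal/mol. For the whole step, it returns a reaction energy that comes to -36.4 kcal/mol in electronic energy between the separate, relaxed molecules of the two sides at B3LYP-D3(BJ)/6-31G(d)//B3LYP-D3(BJ)/def2-SVP in the gas phase.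

The last level keeps that basis set, and its functional has no dispersion term. The single point on those structures comes to a 14.4 kcal/mol barrier in electronic energy above the separated molecules at B3LYP/6-31G(d)//B3LYP-D3(BJ)/def2-SVP in the gas phase. In electronic energy in the gas phase, the change from B3LYP-D3(BJ)/def2-SVP to B3LYP/6-31G(d)//B3LYP-D3(BJ)/def2-SVP raises the barrier, counted from the separated molecules, by 3.7 kcal/mol. For the whole step, it returns a reaction energy that comes to -31.1 kcal/mol in electronic energy between the separate, relaxed molecules of the two sides at B3LYP/6-31G(d)//B3LYP-D3(BJ)/def2-SVP in the gas phase.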